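How far does the one breaking bond of this small sulfur ring stretch before the top of the path, and how high is that top?

The step is `C[C@@H:2]1[CH:8]=[CH:3][S:6]1>>C/[CH:2]=[CH:8]/[CH:3]=[S:6]`. The step drawn here, read from left to right, is a four-electron ring opening of a 2H-thiete.

The reactant is a four-membered ring of one sulfur and three carbons. S6 is bonded to C2 and to C3, and C3 and C8 carry the ring's double bond. The methyl group and a hydrogen stand on C2, the ring carbon next to sulfur, while C3 and C8 each bear one hydrogen. In the product the chain is open: S6-C2 breaks, C8-C2 rises to a double bond, S6-C3 rises to a double bond, and C3-C8 drops to a single bond.

What happens along the bond that is lost? The calculation has S6-C2 measuring 1.89 Å at the reactant end of the path and S6-C2 measuring 2.47 Å at the transition state. The saddle point carries a single imaginary frequency of 448i cm-1, and the path runs in one stage.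

How has each bond moved by then? Bond orders are Wiberg bond orders in the IAO basis and charges are IAO charges, at B3LYP-D3(BJ)/def2-SVP. S6-C2 has covered 47% of the way to its product bond order at the transition state, with an S6-C2 bond order of 0.58. The three bonds that change order show an S6-C3 bond order of 1.37, a C8-C2 bond order of 1.29 and a C3-C8 bond order of 1.59.

Where between reactant and product does the saddle point lie? This is a central transition state.

Which end of the breaking bond takes up electrons as it stretches? The optimised structures have S6 with a charge of 0.08 e at the reactant end of the path and S6 with a charge of -0.09 e at the transition state. The other end of the bond has C2 with a charge of -0.12 e at the reactant end of the path and C2 with a charge of 0.00 e at the transition state.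

How high is the top of the path? What follows is electronic energy at ωB97M-V/def2-TZVP on geometries from B3LYP-D3(BJ)/def2-SVP in the gas phase wherever nothing else is named, with each barrier counted from the reactant at its lowest located minimum. Reaching the saddle point takes a 26.5 kcal/mol barrier in electronic energy above the reactant at its lowest located minimum at ωB97M-V/def2-TZVP//B3LYP-D3(BJ)/def2-SVP in the gas phase.

Does a continuum medium shift that height? Going from the gas phase to the SMD (solvation model based on density) continuum model of acetonitrile at B3LYP-D3(BJ)/def2-SVP, in electronic energy, lowers the barrier, counted from the reactant at its lowest located minimum, by 1.7 kcal/mol, and going from the gas phase to the SMD (solvation model based on density) continuum model of toluene at B3LYP-D3(BJ)/def2-SVP, in electronic energy, moves the barrier, counted from the reactant at its lowest located minimum, by 1.0 kcal/mol, which counts as about the same.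

Where does the step end? The open chain is reached with a reaction energy of -5.1 kcal/mol in electronic energy between the separate, relaxed molecules of the two sides at ωB97M-V/def2-TZVP//B3LYP-D3(BJ)/def2-SVP in the gas phase.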